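`C1CO[B:4]([CH2:8][C:5]#[CH:9])O1.c1csc([CH:7]=[O:1])c1`

Six atoms make up the ring in which the bonds change: B4, C8, C5, C9, C7 and O1. The reaction as drawn is `C1CO[B:4]([CH2:8][C:5]#[CH:9])O1.c1csc([CH:7]=[O:1])c1>>c1csc([C@@H:7]([CH:9]=[C:5]=[CH2:8])[O:1][B:4]2OCCO2)c1`. As drawn, from left to right, this step is a propargylboration of an aldehyde, in which the far end of the triple bond takes the carbonyl carbon over a ring of six. Partner A is `[CH:9]#[C:5][CH2:8][B:4]1OCCO1`, which bears B4, C5, C8 and C9, and partner B is `[O:1]=[CH:7]c1cccs1`, which bears O1 and C7.

Which bonds have to change? Comparing the two sides of the drawing, C9-C7 and B4-O1 form, and C8-B4 breaks. In the same step, O1-C7 drops to a single bond, C5-C8 rises to a double bond and C9-C5 drops to a double bond.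

What stands on the reacting atoms? B4 belongs to a five-membered ring with two oxygen atoms and two carbon atoms, and it also carries the methylene carbon C8. C7 is the carbonyl carbon; it bears one hydrogen and a five-membered ring that contains sulfur. C9 bears one hydrogen at the end of the triple bond. The bonds of both five-membered rings stay as drawn.

How long are the three forming and breaking bonds at the saddle point? The optimised structure has C9-C7 at 2.12 Å and B4-O1 at 1.51 Å and C8-B4 at 1.78 Å at the transition state. The breaking bond starts from C8-B4 measuring 1.58 Å at the reactant end of the path, and the new carbon-carbon bond ends with C9-C7 measuring 1.52 Å at the product end of the path.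

The next question concerns progress, and here the bond orders are of Wiberg's kind, in the IAO basis and the charges are IAO charges, at B3LYP-D3(BJ)/def2-SVP. How far has each new bond come? B4-O1 has covered 67% of the way to its product bond order at the transition state, while C9-C7 has covered 36% of the way to its product bond order. B4-O1 is further along than C9-C7 at the transition state.

And the bond to boron that has to go? C8-B4 has covered 35% of the way to its product bond order at the transition state. Along the path C8-B4 lags behind B4-O1.

Where between the two ends of the path does this point lie? On average the three forming and breaking bonds stand at 46% of their change in bond order at the transition state. This is a central transition state, and the path has a single stage.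

Which way does charge pass between the two molecules? Partner B has given up 0.08 e of charge at the transition state, and partner A has taken up 0.08 e of charge at the transition state.

How high is the barrier? For the energies, unless something else is named, barriers are counted from the separated molecules and given in electronic energy, in the gas phase, at PBE0-D3(BJ)/def2-SVP//B3LYP-D3(BJ)/def2-SVP. The calculation gives a 2.9 kcal/mol barrier at PBE0-D3(BJ)/def2-SVP//B3LYP-D3(BJ)/def2-SVP in the gas phase, in electronic energy, above the separated molecules.

What does it cost to bend each partner into shape, and what comes back once they meet? The electronic distortion energy of partner B at B3LYP-D3(BJ)/def2-SVP in the gas phase, 14.5 kcal/mol, is smaller than that of partner A, 48.3 kcal/mol. In the balance of the whole encounter, the 48.3 kcal/mol of electronic energy to distort partner A, the 14.5 kcal/mol of electronic energy to distort partner B and the electronic interaction energy of -57.0 kcal/mol between them add up to the barrier of 5.8 kcal/mol in electronic energy above the separated molecules at B3LYP-D3(BJ)/def2-SVP in the gas phase.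

Where does the step end? Its close comes with a -42.0 kcal/mol reaction energy at PBE0-D3(BJ)/def2-SVP//B3LYP-D3(BJ)/def2-SVP in the gas phase, in electronic energy, between the separate, relaxed molecules of the two sides.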